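What can be read off the drawing, with no calculation at hand? `[CH2:1]=[N+:4]=[N-:9].c1cncc(C[C:2]#[CH:7])c1>>c1cncc(C[C:2]2=[CH:7][CH2:1][N:4]=[N:9]2)c1` In the diazo molecule, C1 bears two hydrogens and is bonded to N4, and N9 is the terminal nitrogen. In the alkyne, C7 is the end carbon and bears one hydrogen, while C2 bears a methylene group that links it to a pyridine ring. Which bonds have to change? Two bonds form, C1-C7 and N9-C2, and a five-membered ring closes. C1-N4 drops to a single bond, and C2-C7 drops from a triple to a double bond.

As drawn, from left to right, this step is a 1,3-dipolar cycloaddition of a diazo compound to an alkyne.

Can the pyridine ring reach the reacting atoms at all? The forecaster reasoned that the methylene group would insulate the ring from the alkyne. It reasoned that the alkyne would lack activation and that the frontier orbital gap would be moderate. It concluded that the climb should be that of an unactivated alkyne. What of the energy of the whole reaction? The forecaster reasoned that two new single bonds would replace two pi bonds, and that the reaction should release energy. It judged that the ring as drawn would give up less energy than a rearranged isomer.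

What does a barrier mean in all that comes next? Here the level is ωB97M-V/def2-TZVP//B3LYP-D3(BJ)/def2-SVP in the gas phase, energies are told in electronic energy and a barrier is measured from the separated molecules, save where something else is named. For this saddle point the calculation gives a 16.5 kcal/mol barrier above the separated molecules, in electronic energy at ωB97M-V/def2-TZVP//B3LYP-D3(BJ)/def2-SVP in the gas phase. The blind forecast of 16.0 kcal/mol for the barrier in electronic energy above the separated molecules at ωB97M-V/def2-TZVP//B3LYP-D3(BJ)/def2-SVP in the gas phase came out 0.5 kcal/mol too low, which counts as a hit.

Is that bare figure the whole answer? Zero-point energy is the vibrational energy that a molecule keeps even at absolute zero, and a bare electronic energy leaves it out. With that term in place, the climb comes out as an 18.0 kcal/mol barrier above the separated molecules, in electronic energy with zero-point energy at ωB97M-V/def2-TZVP//B3LYP-D3(BJ)/def2-SVP in the gas phase. Enthalpy brings a 17.3 kcal/mol barrier above the separated molecules, in enthalpy at ωB97M-V/def2-TZVP//B3LYP-D3(BJ)/def2-SVP in the gas phase. What happens once free energy is the measure? The harmonic treatment yields a 28.7 kcal/mol barrier above the separated molecules, in free energy (harmonic, 1 atm) at ωB97M-V/def2-TZVP//B3LYP-D3(BJ)/def2-SVP in the gas phase. Treating the low modes after Grimme yields a 29.5 kcal/mol barrier above the separated molecules, in free energy (low modes after Grimme, 1 atm) at ωB97M-V/def2-TZVP//B3LYP-D3(BJ)/def2-SVP in the gas phase. The standard state remains to be asked about. On that footing the harmonic treatment brings a 26.8 kcal/mol barrier above the separated molecules, in free energy (harmonic, 1 M) at ωB97M-V/def2-TZVP//B3LYP-D3(BJ)/def2-SVP in the gas phase. The Grimme treatment brings a 27.6 kcal/mol barrier above the separated molecules, in free energy (low modes after Grimme, 1 M) at ωB97M-V/def2-TZVP//B3LYP-D3(BJ)/def2-SVP in the gas phase.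

Where does the step lead? The path ends with a -56.2 kcal/mol reaction energy between the minima at the two ends of the path, in electronic energy at ωB97M-V/def2-TZVP//B3LYP-D3(BJ)/def2-SVP in the gas phase. Beside it stands a -52.9 kcal/mol reaction energy between the minima at the two ends of the path, in electronic energy at B3LYP-D3(BJ)/def2-SVP in the gas phase. The calculation also reports a -58.2 kcal/mol reaction energy between the separate, relaxed molecules of the two sides, in electronic energy at ωB97M-V/def2-TZVP//B3LYP-D3(BJ)/def2-SVP in the gas phase. On the energy of the whole reaction, the blind forecast of -54.0 kcal/mol for the reaction energy in electronic energy between the separate, relaxed molecules of the two sides at ωB97M-V/def2-TZVP//B3LYP-D3(BJ)/def2-SVP in the gas phase came out 4.2 kcal/mol too high.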